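`C[C:2](=[O:5])[N:9](c1cccc(Cl)c1)[SiH3:6]`

Bonds to be made and broken are where we start, so find Si6, O5 and N9 in the reaction as drawn: `C[C:2](=[O:5])[N:9](c1cccc(Cl)c1)[SiH3:6]>>C/[C:2]([O:5][SiH3:6])=[N:9]\c1cccc(Cl)c1`. As drawn, from left to right, this step is a 1,3-shift of a silyl group from nitrogen to oxygen.

Which bond has to form? Si6-O5 forms, a new bond between the silicon and the oxygen. Which bond has to break? Si6-N9 breaks, and that pair is all you will find of bonds made or broken outright. Now trace the three atoms that the silyl group spans: N9, C2 and O5. N9-C2 rises to a double bond, and C2-O5 drops to a single bond.

What are you looking at in the reactant? It is an amide with three groups on its nitrogen and no hydrogen there. C2 is the carbonyl carbon: it bears a methyl group, a double bond to O5 and a single bond to N9. N9 is attached to C2, to Si6 and to a phenyl ring. That ring has a chlorine at the meta position, counted from the ring carbon attached to N9. Si6 bears three hydrogens besides its bond to N9, and O5 has C2 as its one neighbour.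

And what is new in the product? It is a silyl imidate: C2 now bears the double bond to N9, N9 keeps the phenyl ring, and O5 links C2 to Si6. The methyl group, the chlorine and the three hydrogens on Si6 stay where they were drawn. Reactant and product are neutral and hold the same atoms.

Electronic energies in the gas phase, barriers from the reactant at its lowest located minimum; both levels on geometries from B3LYP-D3(BJ)/def2-SVP. The barrier of this step: 11.0 kcal/mol at M06-2X/def2-TZVP; 10.5 kcal/mol at ωB97M-V/def2-TZVP; the move, -0.5 kcal/mol. That move has a median of -1.3 kcal/mol in its class (137 steps computed alike) and runs from -1.7 kcal/mol to -0.6 kcal/mol in eight of ten: this step lies over the upper end of that span. Add the class's median to a barrier at M06-2X/def2-TZVP: in eight of ten or more of these steps the sum lay within 0.7 kcal/mol of the barrier at ωB97M-V/def2-TZVP; on a next step of the class allow for as much. This step's own sum, 9.7 kcal/mol, misses its barrier at ωB97M-V/def2-TZVP by 0.8 kcal/mol: more than the allowance; without the median added the miss is 0.5 kcal/mol; this step is one of the 137 steps counted.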